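`C[C:7](=[O:3])[C:10](C(F)F)=[C:9]=[O:5].FC(F)(F)[CH:8]=[O:2]`

A difluoromethyl group on C10 and a trifluoromethyl group on C8 stand next to the reacting atoms in the step as drawn: `C[C:7](=[O:3])[C:10](C(F)F)=[C:9]=[O:5].FC(F)(F)[CH:8]=[O:2]>>C[C:7]1=[C:10](C(F)F)[C:9](=[O:5])[O:2][C@H:8](C(F)(F)F)[O:3]1`.

As drawn, from left to right, this step is a [4+2] cycloaddition of an alpha-oxoketene with a carbonyl compound to a 1,3-dioxin-4-one.

The left side holds two separate molecules, neither with a ring. One is the alpha-oxoketene `C[C:7](=[O:3])[C:10](=[C:9]=[O:5])C(F)F`: C10, C9 and O5 make up its ketene unit, and C10 also bears an acetyl group with C7 as its carbonyl carbon, O3 as its oxygen and a methyl group on C7. The other is the carbonyl compound `[O:2]=[CH:8]C(F)(F)F`, an aldehyde with C8 as its carbonyl carbon and O2 as its oxygen; C8 also bears a hydrogen. The right side holds one molecule, `C[C:7]1=[C:10](C(F)F)[C:9](=[O:5])[O:2][C@H:8](C(F)(F)F)[O:3]1`, which contains a six-membered ring with two oxygen atoms in it. Every atom of both molecules on the left stands in this product. Two new bonds link the two molecules. O3-C8 forms between the acetyl oxygen and the aldehyde carbon. C9-O2 forms between the ketene carbon and the aldehyde oxygen. C8-O2 drops to a single bond, and O3-C7 drops to a single bond as well. C10-C9 also drops to a single bond, while C7-C10 rises to a double bond, which lies in the ring. C9 is now the carbonyl carbon of a cyclic ester, with O2 as the ester oxygen in the ring. C8, a carbonyl carbon on the left, is a stereocentre on the right, drawn as a single enantiomer.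

Each reaction energy is the difference between the separate, relaxed molecules of the two sides: what the product side has, less what the reactant side has; in this class two molecules become one; energies, geometries and harmonic frequencies alike come from B3LYP-D3(BJ)/def2-SVP, gas phase; 298.15 K, every species an ideal gas at 1 atm. This step has an electronic reaction energy of -37.2 kcal/mol; in free energy it stands at -15.5 kcal/mol: a correction of +21.7 kcal/mol. By itself the entropy term is +18.2 kcal/mol: of two molecules' translation and rotation only one molecule's is left in the product; the rest of the correction, +3.5 kcal/mol, is zero-point energy and thermal enthalpy. Class aside, over 22,021 computed steps in which two molecules become one, none larger than 28 non-hydrogen atoms, the corrections have their median at +18.1 kcal/mol; +16.1 kcal/mol to +19.7 kcal/mol holds four in five; so a step of no known class is estimated by its electronic reaction energy plus 18.1 kcal/mol, with 2.0 kcal/mol as the margin. That margin comes from the classes counted, most of them cycloadditions, and does not hold for every class: many steps that join two molecules add only about 15 kcal/mol. Counting this class alone, 473 steps give a median correction of +19.7 kcal/mol, four in five between +18.8 kcal/mol and +20.5 kcal/mol; this step lies over that range. The class's rule gives a further step's reaction energy in free energy as its electronic reaction energy plus 19.7 kcal/mol, give or take 0.9 kcal/mol, as far as that range reaches from the median; neither margin says how accurate a reaction energy is at this level: each measures the spread of the correction. For this step the coarser estimate is -19.1 kcal/mol, the computed value -15.5 kcal/mol: 3.6 kcal/mol away, outside the coarser rule's margin of 2.0 kcal/mol. By the class's rule the estimate is -37.2 kcal/mol plus 19.7 kcal/mol, or -17.5 kcal/mol: a gap of 2.0 kcal/mol to the computed -15.5 kcal/mol, outside that rule's margin of 0.9 kcal/mol; the nearer estimate is the class's.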